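`C[C:7](C)=[N:3][CH2:4]C.[NH:9]=[CH2:5]`

The imine carbon C7 carries two methyl groups and is double-bonded to N3. N3 is singly bonded to C4, a carbon that bears one methyl group and the hydrogen H4. The partner is an imine with a methylene end C5 double-bonded to N9. The reaction as drawn is `C[C:7](C)=[N:3][CH2:4]C.[NH:9]=[CH2:5]>>C[C:7](C)(/[N:3]=[CH:4]\C)[CH2:5][NH2:9]`. Two bonds form, C7-C5 and N9-H4, and one breaks, C4-H4, so H4 passes from carbon to nitrogen. C5-N9 drops to a single bond, C7-N3 drops to a single bond, and C4-N3 rises to a double bond. In the drawn product, C7 is bonded to two methyl groups, N3 and C5, and C5 bears the new amino group. At the transition state the reacting atoms C7, N3, C4, H4, N9 and C5 form a ring of six atoms. How these changes are timed and what they cost cannot be read from the drawing.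

From the structures one would expect a single event with no intermediate, with the hydrogen migrating while the new carbon-carbon bond grows. The forecaster reasoned that all the changes close one cyclic array of six atoms. It concluded that one concerted transition state should result. The forecaster expected the cost to be eased in three ways. N9 should be a far better acceptor of hydrogen than a carbon terminus, C5 should welcome attack as a strongly electrophilic carbon, and H4 should be weakened somewhat by the imine nitrogen beside its carbon. Against that, the forecaster argued that forming the bond at C7 would convert a trigonal center bearing two methyl groups into a quaternary one, and that the imine carbon should be only weakly nucleophilic. The forecaster judged that these opposing features would fix its figure for the barrier. On timing, the forecaster reasoned that C5 should engage C7 first, and that the basic N9 should then pull H4 across as the new bond tightens. The forecaster expected the transition state to lie roughly midway, with the cost of breaking the carbon-hydrogen bond set against forming bonds already partly developed.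

For the discussion of the path, unless something else is named, an energy here is an electronic energy at B3LYP-D3(BJ)/def2-SVP in the gas phase, and a barrier is counted from the complex of the two partners. Likewise, the charges are IAO charges and the bond orders are of Wiberg's kind, in the IAO basis. Three bonds carry the story and are the ones to look at: C7-C5, N9-H4 and C4-H4. In the calculation, 1% into the stretch of the path in which the bonds change, the electronic energy at B3LYP-D3(BJ)/def2-SVP in the gas phase stands at 12.4 kcal/mol above the complex of the two partners; C7-C5 is 2.67 Å long (bond order 0.03), N9-H4 is 2.02 Å long (0.05), C4-H4 is 1.11 Å long (0.87).

Where along this stretch does the transition state lie? In the optimised path, the transition state comes at 49% of the stretch of the path in which the bonds change. Concerning its place, the blind forecast that the transition state would be central holds: judged by how far the bond changes have come, the transition state is central. And how high is it? The calculation arrives at a barrier of 32.5 kcal/mol in electronic energy above the complex of the two partners at B3LYP-D3(BJ)/def2-SVP in the gas phase. For the same saddle point it also gives a barrier of 40.5 kcal/mol in electronic energy above the complex of the two partners at ωB97M-V/def2-TZVP//B3LYP-D3(BJ)/def2-SVP in the gas phase. As for the height, the blind forecast of 28.0 kcal/mol for the barrier in electronic energy above the complex of the two partners at B3LYP-D3(BJ)/def2-SVP in the gas phase was 4.5 kcal/mol too low.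

Do the bonds change together or one after the other? C7-C5 reaches half of its change at 59% of the stretch of the path in which the bonds change, N9-H4 reaches half of its change at 48% of that stretch, and C4-H4 reaches half of its change at 47% of that stretch. Bond by bond, at the transition state, C7-C5 is less advanced than N9-H4, and at the transition state, C7-C5 is less advanced than C4-H4. Of the two bonds to the migrating hydrogen, at the transition state, C4-H4 and N9-H4 are about equally far along. Regarding the two new bonds, the blind forecast that C7-C5 would change before N9-H4 along the path is one that the numbers lean against: they put N9-H4 ahead, though not by enough on every measure for a firm call. The forecast that the path would run in one stage holds: the path has a single stage.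

Beyond the saddle point the same three bonds are the ones to look at again. In the calculation, 74% into the stretch of the path in which the bonds change, the electronic energy at B3LYP-D3(BJ)/def2-SVP in the gas phase stands at 18.0 kcal/mol above the complex of the two partners; C7-C5 is 2.06 Å long (bond order 0.64), N9-H4 is 1.02 Å long (0.85), C4-H4 is 1.93 Å long (0.06). At 74% of that stretch the path is not yet at its end: the energy there lies 29.5 kcal/mol above the minimum at the product end of the path. The calculation gives a -11.5 kcal/mol reaction energy in electronic energy between the minima at the two ends of the path at B3LYP-D3(BJ)/def2-SVP in the gas phase.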